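`Cl[C:8]1=[CH:2]C[CH:4]=[CH:9]1.CCC(=O)/[CH:1]=[CH:6]\C`

How far does the barrier of this step differ from one level of theory to another?

Let us start with the ring of atoms in which the bonds change: at the saddle point the reacting atoms C1, C2, C8, C9, C4 and C6 form a ring of six, in the reaction `Cl[C:8]1=[CH:2]C[CH:4]=[CH:9]1.CCC(=O)/[CH:1]=[CH:6]\C>>CCC(=O)[C@H:1]1[C@H:2]2C[C@H:4]([CH:9]=[C:8]2Cl)[C@H:6]1C`. As drawn, from left to right, this step is a Diels-Alder reaction.

Read the two sides atom by atom. The left-hand molecule is a five-membered ring with the chlorine on C8, and a methylene carbon joins C2 and C4. In the open-chain partner, C1 carries the propanoyl group and C6 the methyl group. Two new bonds form, C2-C1 and C4-C6. C2-C8, C9-C4 and C1-C6 each drop to a single bond, and C8-C9 rises to a double bond. This saddle point is the exo one, with the propanoyl carbonyl group s-cis to the reacting C1-C6 double bond.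

The geometries come from one level: the saddle point and the minima on both sides were optimised at B3LYP-D3(BJ)/def2-SVP. Two further levels, ωB97M-V/def2-TZVP and ωB97X-D/def2-TZVP, are single points on those geometries. Two questions are open. What does going from the geometry's own level to each of the others do to the barrier? And how high is the barrier at each level?

What follows is electronic energy at B3LYP-D3(BJ)/def2-SVP in the gas phase, with each barrier counted from the separated molecules, wherever nothing else is named. Begin with the first of the two further levels: in electronic energy in the gas phase, the change from B3LYP-D3(BJ)/def2-SVP to ωB97M-V/def2-TZVP//B3LYP-D3(BJ)/def2-SVP raises the barrier, counted from the separated molecules, by 5.2 kcal/mol. For the second of them, in electronic energy in the gas phase, the change from B3LYP-D3(BJ)/def2-SVP to ωB97X-D/def2-TZVP//B3LYP-D3(BJ)/def2-SVP raises the barrier, counted from the separated molecules, by 7.0 kcal/mol. With the shifts in hand, we come to the barriers themselves: level after level on the same structures (the saddle point and the minima on both sides, from B3LYP-D3(BJ)/def2-SVP), the barrier in electronic energy above the separated molecules in the gas phase reads 10.2 kcal/mol at B3LYP-D3(BJ)/def2-SVP, 15.4 kcal/mol at ωB97M-V/def2-TZVP and 17.2 kcal/mol at ωB97X-D/def2-TZVP.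

The same three levels also give the energy of the whole step, from the separate molecules to the product. The geometry's own level comes first, and the calculation gives a reaction energy of -26.2 kcal/mol between the separate, relaxed molecules of the two sides, in electronic energy at B3LYP-D3(BJ)/def2-SVP in the gas phase. The first single point gives a reaction energy of -29.7 kcal/mol between the separate, relaxed molecules of the two sides, in electronic energy at ωB97M-V/def2-TZVP//B3LYP-D3(BJ)/def2-SVP in the gas phase. The second single point gives a reaction energy of -27.7 kcal/mol between the separate, relaxed molecules of the two sides, in electronic energy at ωB97X-D/def2-TZVP//B3LYP-D3(BJ)/def2-SVP in the gas phase.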